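`COC(=O)O[C:8]1=[CH:6][C@:4](C)([C:7](=O)OC)[CH:9]=[CH:5]1>>COC(=O)O[C:8]1=[CH:5][CH:9]=[C:4](C)[C@H:6]1[C:7](=O)OC` is the methoxycarbonyloxy member, `CO[C:7](=O)[C@@:4]1(C)[CH:9]=[CH:5][C:8](c2cc(F)cc(F)c2)=[CH:6]1>>CO[C:7](=O)[C@H:6]1[C:4](C)=[CH:9][CH:5]=[C:8]1c1cc(F)cc(F)c1` the 3,5-difluorophenyl member.

The two reactions shown share their class: either one, taken from left to right as drawn, is a [1,5]-sigmatropic shift of an acyl group around a cyclopentadiene ring.

The single change between the two structures stands on C8: the methoxycarbonyloxy member carries a methoxycarbonyloxy group there, joined to the ring through oxygen, and the 3,5-difluorophenyl member carries a 3,5-difluorophenyl group, joined through a carbon of its own ring. On the left-hand side of each reaction stands a five-membered carbocycle of C4, C6, C8, C5 and C9, with double bonds C6-C8 and C5-C9. There C4 is a quaternary carbon that bears a methyl group and, through C7, the ester group, and C6 bears one hydrogen. On the right-hand side the ring holds the same five atoms, C6 bears the hydrogen and the ester group, and C4 bears the methyl group alone. The new bond C7-C6 forms and C7-C4 breaks. C4-C9 and C8-C5 each rise to a double bond; C6-C8 and C5-C9 each drop to a single bond. On the left-hand side the varied group sits on C8, an atom of the double bond C6-C8; C6 stands between C8 and C4, the atom that holds C7. On the right-hand side the group again sits on C8, now an atom of the double bond C8-C5, and it is next to C6, the atom that holds C7.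

The structures of reactants and products were optimised once, in the gas phase, and both media use them; lower means further towards the negative; at 1.0 kcal/mol or less apart, two reaction energies are too close to call; both reaction energies are defined alike: the difference between the reactant and the product, each at its lowest located minimum, with the left-hand side subtracted; the level B3LYP-D3(BJ)/def2-SVP and electronic energy are common to the four reaction energies.

The methoxycarbonyloxy member has a reaction energy of -4.9 kcal/mol in the gas phase, the 3,5-difluorophenyl member one of -6.8 kcal/mol: the 3,5-difluorophenyl member is lower in reaction energy by 1.9 kcal/mol.

The reaction energies in a conductor-like polarizable continuum model of acetonitrile are -4.8 kcal/mol (the methoxycarbonyloxy member) and -7.2 kcal/mol (the 3,5-difluorophenyl member): the 3,5-difluorophenyl member is lower in reaction energy by 2.4 kcal/mol.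

The difference, the 3,5-difluorophenyl member's reaction energy less the methoxycarbonyloxy member's, is itself a reaction energy: that of a formal exchange, the 3,5-difluorophenyl member's reaction run forwards and the methoxycarbonyloxy member's run backwards.

As the medium changes, the methoxycarbonyloxy member's reaction energy shifts by +0.1 kcal/mol, the 3,5-difluorophenyl member's by -0.4 kcal/mol; the difference between the two changes by 0.5 kcal/mol, from -1.9 kcal/mol to -2.4 kcal/mol.

For this class the count runs over 126 pairs, which draw on 121 reactions: this change of medium shifts a reaction energy by 0.3 kcal/mol and the difference within a pair by 0.2 kcal/mol, median sizes; in eight pairs out of ten the difference changes by at most 0.6 kcal/mol; a lower member can be named in the gas phase in 60 pairs: in the conductor-like model of acetonitrile the same member is lower in 53, the other in none, and the call is too close in 7; this pair is part of that count.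

If a further pair from the class is to be judged, no correction is applied: the difference in the gas phase is taken over in the conductor-like model of acetonitrile, and eight times out of ten that misses by 0.6 kcal/mol or less; in 53 of the 60 ranked pairs the lower member stays the same; the 0.2 kcal/mol of a difference compares with 0.3 kcal/mol for a reaction energy on its own: larger, though not double; the accuracy of the continuum model is not what these counts test.

In this pair the difference changes by 0.5 kcal/mol, within the rule's 0.6 kcal/mol; the 3,5-difluorophenyl member stays the lower member, in the gas phase and in the conductor-like model of acetonitrile.

How often such an estimate holds was counted on some computed cases of the class; for further cases it may hold less often.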